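What sits at the reacting atoms of this step? You read it off the drawing, `C/[N+:3]([CH2-:7])=[CH:9]/C.CO[C:8]#[C:2]C>>CO[C:8]1=[C:2](C)[C@@H:9](C)[N:3](C)[CH2:7]1`: a methyl group on C2, a methoxy group on C8, a methyl group and one hydrogen on C9, two hydrogens on C7. The step drawn here, read from left to right, is a 1,3-dipolar cycloaddition of an azomethine ylide to an alkyne. Now take the left side. The azomethine ylide is a chain of three heavy atoms, C7, N3 and C9: N3 carries the formal positive charge and a methyl group, it is double-bonded to C9, and C7 carries the formal negative charge. The alkyne has its triple bond between C2 and C8. And the right side? One molecule, a ring of five atoms, N3, C7, C8, C2 and C9, with N3 as its only nitrogen. Which bonds are new? C9-C2 forms and C7-C8 forms, each joining one end of the ylide to one alkyne carbon. Is any bond gone altogether? None is, as drawn. C9-N3 drops to a single bond, and C2-C8, a triple bond on the left, is the ring's double bond on the right. N3 is now a neutral nitrogen bearing three carbons, and C9 is a stereocentre with four different neighbours: hydrogen, a methyl group, N3 and C2. All energies are electronic energies in the gas phase; by reaction energy is meant the difference between the separate, relaxed molecules of the two sides; only the level of the energy changes: the geometries are those of B3LYP-D3(BJ)/def2-SVP. This step's reaction energy is -81.8 kcal/mol at B3LYP/def2-SVP and -89.5 kcal/mol at B3LYP-D3(BJ)/def2-SVP: a shift of -7.7 kcal/mol. Among the 482 steps counted for this class, the median shift is -7.4 kcal/mol and eight of ten fall between -9.2 kcal/mol and -6.0 kcal/mol; among those counted, this step lies inside that span. Given a further step of the class, take 7.4 kcal/mol off its reaction energy at B3LYP/def2-SVP to estimate the one at B3LYP-D3(BJ)/def2-SVP; the margin is 1.8 kcal/mol, that span's farthest reach from its median; such a margin covers the move from one level to the other and says nothing of the error left at the second. On this step: -81.8 kcal/mol less 7.4 kcal/mol gives -89.2 kcal/mol, where B3LYP-D3(BJ)/def2-SVP gives -89.5 kcal/mol, 0.3 kcal/mol away, inside the margin.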